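`c1coc(/[N:9]=[CH:3]/[CH:2]=[N+:7]=[N-:8])c1`

Exam question: which bonds have to be made and broken, N9-N8 among them, when `c1coc(/[N:9]=[CH:3]/[CH:2]=[N+:7]=[N-:8])c1>>c1coc(-[n:9]2[n:8][n:7][cH:2][cH:3]2)c1` is read from left to right, and what stands on each side of the arrow?

As drawn, from left to right, this step is a ring closure of an alpha-diazoimine to a 1,2,3-triazole.

One bond has to be made, N9-N8, and none has to be broken. On the left stands a furan ring with an open chain on the ring carbon next to the ring oxygen. The chain begins with N9, which has a double bond to C3; C3 has a single bond to C2, and C2 ends in the diazo group, with double bonds from C2 to N7 and from N7 to N8. N7 bears a formal positive charge and N8 a formal negative charge. C2 and C3 each carry one hydrogen. On the right stands a neutral molecule with two rings: the furan ring and a new five-membered ring of N9, N8, N7, C2 and C3, with its three nitrogens in a row. N9 now has three neighbours: the furan carbon, C3 and N8. N9-C3 and C2-N7 drop to single bonds, and C3-C2 rises to a double bond.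

All energies are electronic energies in the gas phase; each reaction energy is taken between the minima at the two ends of the path; both levels are run on one set of geometries, from B3LYP-D3(BJ)/def2-SVP. For this step the calculation gives a reaction energy of -14.8 kcal/mol at M06-2X/def2-TZVP and of -17.6 kcal/mol at ωB97M-V/def2-TZVP, a shift of -2.8 kcal/mol. For this class (38 counted steps), the median shift is -2.5 kcal/mol, with eight of ten between -2.6 kcal/mol and -2.3 kcal/mol; this step is among those counted and lies under that span. With a further step of this class in hand, its reaction energy at M06-2X/def2-TZVP less 2.5 kcal/mol stands for the one at ωB97M-V/def2-TZVP; 0.2 kcal/mol is the margin, as far as that span reaches from the median; what the margin covers is the shift's spread among the counted steps, not the error of either level. Worked on this step, -14.8 kcal/mol less 2.5 kcal/mol makes -17.3 kcal/mol; the value computed at ωB97M-V/def2-TZVP is -17.6 kcal/mol; the two values lie 0.3 kcal/mol apart, outside the margin.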